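Bonds to settle in `C1CC[C:6](=[O+:7][BH3-:4])C1>>C1CC[CH:6]([O:7][BH2:4])C1`: H4-C6 forms, B4-H4 breaks. The step drawn here, read from left to right, is a hydride shift from boron to carbon in the Lewis adduct of a borane and a carbonyl compound. The reactant is cyclopentanone with borane bound at its oxygen; the ring has five members, all carbon. As drawn, O7 carries the formal plus charge and B4 the formal minus charge. B4 holds three hydrogens, H4 among them, and O7 is its only other neighbour. C6 is the carbonyl carbon, bonded to two ring methylene carbons and double-bonded to O7, and it bears no hydrogen in the reactant. In the product C6 has four neighbours, and C6-O7 drops to a single bond. B4 ends up with two hydrogens and O7. The product is neutral with neither formal charge remaining: a cyclopentyloxy group on boron. The barriers told here are electronic energies, all at B3LYP-D3(BJ)/def2-SVP; barriers are heights above the reactant at its lowest located minimum; the structures are the gas-phase ones throughout, and a solvent model is laid on them in single-point calculations. For this step a barrier of 16.8 kcal/mol in the gas phase stands beside one of 18.6 kcal/mol in a conductor-like polarizable continuum model of toluene: a change of +1.8 kcal/mol. With 257 steps of this class counted, the shift of the barrier has +1.5 kcal/mol as its median and +1.1 kcal/mol to +1.9 kcal/mol as the span of eight in ten; this step, itself counted, lies within that span. Where a further step of this class comes in, add 1.5 kcal/mol to the value in the gas phase, and the result estimates that step's barrier in the conductor-like model of toluene; the margin on that is 0.4 kcal/mol (so far does the span reach from its median); the margin takes up the spread of the shift: how near a continuum model comes to a real solvent is another matter. Carried out on this step, the rule gives 16.8 kcal/mol plus 1.5 kcal/mol, that is 18.3 kcal/mol; in the conductor-like model of toluene the calculation finds 18.6 kcal/mol, so that 0.3 kcal/mol lies between the two, inside the margin; had nothing been added, 1.8 kcal/mol would lie between the two.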